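On seeing `O[CH:7]1C[CH:3]1[NH2:1].[CH2:8]=[CH2:9]>>[H]/[N:1]=[CH:3]/C[CH:7](O)[CH2:9][CH3:8]`, the forecaster thought of a group transfer of the ene type. Partner A is `[NH2:1][CH:3]1C[CH:7]1O`, which bears N1, C3, H1 and C7, and partner B is `[CH2:8]=[CH2:9]`, which bears C8 and C9. Partner A is a three-membered carbon ring. C3 bears the amino group and C7 bears the hydroxyl group, and the third ring atom is an unlabelled methylene carbon joined to both. Partner B consists of the two carbons C8 and C9, joined by a double bond. In the product the ring is gone: the methylene carbon links the imine carbon C3 to C7, and C7 keeps its hydroxyl group and carries an ethyl chain through C9. Two bonds must form, C8-H1 and C7-C9, and two must break, N1-H1 and C7-C3; C3-N1 rises to a double bond and C9-C8 drops to a single bond.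

The forecaster pictured one cyclic array of six atoms. The ring bond C7-C3 would play the part that a double bond plays in an ordinary ene reaction. The amino group was thought to supply both the migrating hydrogen and the new pi bond. The forecaster judged ene reactions of simple alkenes with ethylene to be demanding. An enophile without a polarizing substituent should offer little electronic help. A single bond as the ene component should raise the cost further, because its orbital should overlap poorly with the approaching pi system. The exothermic opening of the ring should keep the barrier from climbing much beyond that. At the saddle point the ring bond should be stretched but still unbroken. N1-H1 should be elongated, with H1 sitting between N1 and C8. Bond breaking and bond forming should stand in balance, and the outcome should be strongly exothermic. The forecaster concluded that the transition state should be central.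

How high is the step? Barriers are counted from the separated molecules; unless something else is named they are given in electronic energy, in the gas phase, at ωB97M-V/def2-TZVP//B3LYP-D3(BJ)/def2-SVP. Across the step the calculation gives a 60.6 kcal/mol barrier in electronic energy above the separated molecules at ωB97M-V/def2-TZVP//B3LYP-D3(BJ)/def2-SVP in the gas phase. The blind forecast of 46.0 kcal/mol for the barrier in electronic energy above the separated molecules at ωB97M-V/def2-TZVP//B3LYP-D3(BJ)/def2-SVP in the gas phase came out 14.6 kcal/mol too low.

The geometry of the saddle point comes next, beginning with the ring. Of the two bonds that break, C7-C3 spans C7-C3 measuring 1.50 Å at the reactant end of the path and C7-C3 measuring 2.04 Å at the transition state. The forecast of 2.10 Å for C7-C3 came out 0.06 Å too long, which counts as a hit. The other breaking bond spans N1-H1 measuring 1.02 Å at the reactant end of the path and N1-H1 measuring 1.19 Å at the transition state. The forecast of 1.30 Å for N1-H1 came out 0.11 Å too long. For the two forming bonds the optimised structure has C8-H1 measuring 1.53 Å and C7-C9 measuring 2.23 Å. The same two bonds show C8-H1 measuring 1.10 Å at the product end of the path and C7-C9 measuring 1.53 Å.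

Then the motion across the barrier. The path has a single stage, and its saddle point has a single imaginary frequency of 1033i cm-1. Within that mode, C8-H1 makes up 58% of the stretching of the four forming and breaking bonds in the imaginary mode, and N1-H1 makes up 38% of the stretching of the four forming and breaking bonds in the imaginary mode.

What of the electrons? The frontier orbitals of the two partners include the HOMO of partner A at -6.0 eV at B3LYP-D3(BJ)/def2-SVP and the LUMO of partner B at 0.1 eV at B3LYP-D3(BJ)/def2-SVP. Between the two possible pairings, the gap from the HOMO of partner A to the LUMO of partner B at B3LYP-D3(BJ)/def2-SVP, 6.2 eV, is smaller than the gap from the HOMO of partner B to the LUMO of partner A at B3LYP-D3(BJ)/def2-SVP, 9.1 eV. By bond order is meant the Wiberg bond order in the IAO basis, by charge the IAO charge, at B3LYP-D3(BJ)/def2-SVP. Across the two molecules, partner A has given up 0.12 e of charge at the transition state, and partner B has taken up 0.12 e of charge at the transition state. The atom receiving H1, C8, carries a charge of -0.29 e on C8 at the reactant end of the path and a charge of -0.42 e on C8 at the transition state. The atom losing H1, N1, carries a charge of -0.54 e on N1 at the reactant end of the path and a charge of -0.47 e on N1 at the transition state.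

The last question is how far the bonds have come. The two forming bonds have a C8-H1 bond order of 0.31 and a C7-C9 bond order of 0.41. The two breaking bonds have an N1-H1 bond order of 0.59 and a C7-C3 bond order of 0.41. Along the remaining pair the calculation has a C3-N1 bond order of 1.36 and a C9-C8 bond order of 1.46. Expressed as progress, C8-H1 stands at 33% of its change in bond order, and C7-C9 stands at 42% of its change in bond order. For the breaking pair, N1-H1 stands at 37% of its change in bond order, and C7-C3 stands at 56% of its change in bond order. At the transition state, N1-H1 is less advanced than C7-C3. On average the four forming and breaking bonds stand at 42% of their change in bond order at the transition state. The blind forecast that the transition state would be central holds: the saddle point is central.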